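`Br[c:9]1[n:11][n:8][cH:3][n:10][n:1]1.C[C:6]#[CH:2]>>C[C:6]1=[CH:2][C@H:3]2[N:8]=[N:11][C@:9]1(Br)[N:1]=[N:10]2`

`OC[c:9]1[n:11][n:8][cH:3][n:10][n:1]1.C[C:6]#[CH:2]>>C[C:6]1=[CH:2][C@H:3]2[N:8]=[N:11][C@:9]1(CO)[N:1]=[N:10]2`

Each of the two reactions drawn here, read from left to right, is a Diels-Alder reaction of an azine with an alkyne.

One change between the two structures: the group on C9 is a bromine atom in the bromo member and a hydroxymethyl group in the hydroxymethyl member. Everything else is identical. The azine is a six-membered ring of four nitrogens and two carbons. Going round the ring: C9, N11, N8, C3, N10, N1, with a hydrogen on C3. The partner in both is propyne, with its methyl group on C6 and a hydrogen on C2.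

Two bonds form, the same two in each member: C9-C6 and C3-C2. No bond is drawn as breaking. C9-N1, C9-N11, N10-C3 and N8-C3 each drop to a single bond, N1-N10 and N11-N8 rise to double bonds, and the triple bond C6-C2 becomes a double bond.

The changed group sits directly on C9, an atom that gains a bond. In the hydroxymethyl member the methylene carbon is the atom on C9, and the oxygen is bonded to that carbon.

Each product is a bicycle with bridgeheads C3 and C9, linked by three two-atom bridges: C6-C2, N8-N11 and N1-N10, all drawn double. C3 keeps its hydrogen, and C9 keeps the bromine or the hydroxymethyl group.

The zero of both barriers is the separated molecules; no structure is optimised anew for either level: the geometries are those of B3LYP-D3(BJ)/def2-SVP; at 1.0 kcal/mol or less a gap counts as too close to call; the barriers are given in electronic energy, in the gas phase.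

At B3LYP/def2-SVP the calculation gives 21.5 kcal/mol for the bromo member and 19.4 kcal/mol for the hydroxymethyl member; between the two lies a gap of 2.1 kcal/mol, the hydroxymethyl member being the lower.

At B3LYP-D3(BJ)/def2-SVP the barrier is 13.3 kcal/mol for the bromo member and 10.9 kcal/mol for the hydroxymethyl member; between the two lies a gap of 2.4 kcal/mol, the hydroxymethyl member being the lower.

Set against B3LYP/def2-SVP, B3LYP-D3(BJ)/def2-SVP moves the bromo member's barrier by -8.2 kcal/mol and the hydroxymethyl member's by -8.5 kcal/mol; the hydroxymethyl member's barrier less the bromo member's makes a gap of -2.1 kcal/mol before the change and of -2.4 kcal/mol after, a move of 0.3 kcal/mol.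

Taking the counted pairs of the class together, 50 pairs of 50 reactions, the same change of level moves a barrier by 8.0 kcal/mol in the median and a pair's gap by 0.9 kcal/mol, sizes without sign; eight of ten gaps move by 1.2 kcal/mol or less; 28 of the pairs have a gap that is called at B3LYP/def2-SVP: at B3LYP-D3(BJ)/def2-SVP the order is kept in 15 of these, turned round in none and too close to call in 13; this pair is one of those counted.

For a further pair of this class, the gap at B3LYP/def2-SVP stands for the gap at B3LYP-D3(BJ)/def2-SVP, give or take 1.2 kcal/mol in eight cases of ten; the barriers themselves move at least twice as far: 8.0 kcal/mol in the median against 0.9 kcal/mol; none of these numbers says how accurate either level is.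

Worked on this pair: a move of 0.3 kcal/mol, within the allowance of 1.2 kcal/mol; and the order stands: the lower barrier is the hydroxymethyl member's at B3LYP/def2-SVP and at B3LYP-D3(BJ)/def2-SVP.

How often such an estimate holds was counted on some computed cases of the class; for further cases it may hold less often.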